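Which groups sit at the reacting atoms of `CC(=O)[C:4]#[N+:6][O-:2].FC(F)(F)[C:9]#[CH:3]>>CC(=O)[c:4]1[n:6][o:2][c:9](C(F)(F)F)[cH:3]1`? On the left stands the nitrile oxide `CC(=O)[C:4]#[N+:6][O-:2]`. Its carbon, C4, bears an acetyl group: a carbonyl carbon with a methyl group on it. C4 is triply bonded to N6, which carries a formal plus charge, and N6 is singly bonded to O2, which carries a formal minus charge. Beside it stands the alkyne `[CH:3]#[C:9]C(F)(F)F`. Its triple bond joins C9, which bears the trifluoromethyl group, to C3, which bears one hydrogen.

The step drawn here, read from left to right, is a 1,3-dipolar cycloaddition of a nitrile oxide to an alkyne.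

Which atoms of the two molecules meet? The labels pair the ends of the three-atom chain C4, N6, O2 with the two alkyne carbons. C4 meets C3, so the new bond C4-C3 forms between the carbon with the acetyl group and the carbon with the hydrogen. O2 meets C9, so the new bond O2-C9 forms between the oxygen and the carbon with the trifluoromethyl group. Two bonds form, and none breaks.

What becomes of the bonds already there? C4-N6 and C3-C9 are triple bonds in the reactants as drawn. In the product each is a ring bond, and neither remains a triple bond. N6 and O2 stay joined, and their formal charges are gone.

What is new in the product? `CC(=O)[c:4]1[cH:3][c:9](C(F)(F)F)[o:2][n:6]1` is an isoxazole, with a new five-membered ring. In it O2 is bonded to C9 as well as to N6, C4 keeps the acetyl group, C9 keeps the trifluoromethyl group, and C3 keeps its hydrogen.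

Electronic energies in the gas phase, barriers from the separated molecules; both levels on geometries from B3LYP-D3(BJ)/def2-SVP.

5.0 kcal/mol at B3LYP-D3(BJ)/def2-SVP, 7.8 kcal/mol at B3LYP-D3(BJ)/def2-TZVP: this step's barrier moves by +2.8 kcal/mol between the two.

Of its class 111 steps are computed alike: for them that move has a median of +2.8 kcal/mol, and eight of ten lie between +2.2 kcal/mol and +3.8 kcal/mol: this step lies inside that span.

The barrier at B3LYP-D3(BJ)/def2-SVP with the class's median added came within 1.0 kcal/mol of the barrier at B3LYP-D3(BJ)/def2-TZVP in eight of ten or more of these steps: allow for as much on a next step of the class.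

On this step itself 5.0 kcal/mol with the median added gives 7.8 kcal/mol, 0.0 kcal/mol from the 7.8 kcal/mol at B3LYP-D3(BJ)/def2-TZVP: within that allowance; taken as it is, the barrier at B3LYP-D3(BJ)/def2-SVP misses that at B3LYP-D3(BJ)/def2-TZVP by 2.8 kcal/mol; this step is itself among the 111 steps counted.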